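`C[CH:5]=[O:4].C[C@@H:3](N)O`

The bonds at stake are C3-C5, H3-O4, C3-H3 and C5-O4, in the reaction `C[CH:5]=[O:4].C[C@@H:3](N)O>>C[C@H:5]([OH:4])[C@:3](C)(N)O`. The steps of its class are taken from two public data sets and computed anew: those in which the same pattern of bonds between the same elements forms, breaks and changes in order.

One molecule is acetaldehyde. Its C5 is the carbonyl carbon, bearing a methyl group and a hydrogen, and O4 is the carbonyl oxygen, bonded to C5 alone. The other molecule is an amino alcohol, whose C3 is a stereocentre carrying a methyl group, an amino group, a hydroxyl group and the hydrogen H3. H3 is the one hydrogen on that carbon. The amino group and the hydroxyl group on C3 keep all their bonds as drawn. Both molecules are neutral as drawn, and neither contains a ring.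

In this one step, C3 gives up H3 and takes on C5: the C3-H3 bond breaks and the new C3-C5 bond forms. H3 passes to O4, where the H3-O4 bond forms, and C5-O4 drops to a single bond. At the saddle point the reacting atoms form a ring of four atoms: C3, C5, O4 and H3.

The product is an amino diol, an open chain of four carbons that is neutral as drawn. C3 now bears a methyl group, an amino group, a hydroxyl group and C5. C5 bears a methyl group, a hydrogen, a new hydroxyl group made up of O4 and the former H3, and C3. Each of the two is drawn as a stereocentre with a defined configuration.

Barriers from the separated molecules, in electronic energy, in the gas phase, on geometries optimised at B3LYP-D3(BJ)/def2-SVP. This step's barrier is 78.3 kcal/mol at B3LYP/def2-SVP and 72.9 kcal/mol at B3LYP-D3(BJ)/def2-SVP: it moves by -5.4 kcal/mol. Eight of ten of the 89 steps of its class computed alike show a move between -6.6 kcal/mol and -3.8 kcal/mol, with a median of -4.8 kcal/mol: this step lies inside that span. The barrier at B3LYP/def2-SVP with the class's median added came within 1.8 kcal/mol of the barrier at B3LYP-D3(BJ)/def2-SVP in eight of ten or more of these steps: allow for as much on a next step of the class. On this step itself 78.3 kcal/mol with the median added gives 73.5 kcal/mol, 0.6 kcal/mol from the 72.9 kcal/mol at B3LYP-D3(BJ)/def2-SVP: within that allowance; taken as it is, the barrier at B3LYP/def2-SVP misses that at B3LYP-D3(BJ)/def2-SVP by 5.4 kcal/mol; this step is one of the 89 steps counted.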